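In the reaction `CC[CH:5]=[C:6]=O.CC(C)[C:2](C)=[C:1]=O>>CC[C@H:5]1[C:6](=O)[C@:2](C)(C(C)C)[C:1]1=O`, which groups stand at the reacting atoms, and which bonds change between those atoms?

One molecule, `CC[CH:5]=[C:6]=O`, carries an ethyl group and one hydrogen on C5. C5 is double-bonded to C6, and C6 bears a doubly bonded oxygen and no other substituent. The other molecule, `CC(C)[C:2](C)=[C:1]=O`, carries a methyl group and an isopropyl group on C2, with the branching carbon of the isopropyl group directly attached to C2. C2 bears no hydrogen. It is double-bonded to C1, and C1 bears a doubly bonded oxygen and no other substituent.

As drawn, from left to right, this step is a [2+2] cycloaddition of two ketenes to a cyclobutane-1,3-dione.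

Each molecule offers two carbons, one with substituents and one with oxygen, and the pairing is crosswise. The new bond C5-C1 forms between the ethyl-bearing carbon of one molecule and the oxygen-bearing carbon of the other. The new bond C6-C2 forms between the oxygen-bearing carbon of the first pair and the carbon with the methyl and isopropyl groups. Two bonds form and none breaks. C5-C6 drops to a single bond, and C2-C1 drops to a single bond. The two carbon-oxygen double bonds appear on both sides of the arrow, and the bonds to the ethyl, methyl and isopropyl groups and to the hydrogen on C5 are the same on both sides.

New in the product is a four-membered carbon ring in which the carbonyl carbons C6 and C1 alternate with C5 and C2. C5 now has three carbon neighbours and its hydrogen, and C2 now has four carbon neighbours.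

Counted from the separated molecules; in this class two molecules meet at the saddle point; all at B3LYP-D3(BJ)/def2-SVP, geometries and harmonic frequencies too, as ideal gases at 298.15 K and 1 atm each. A Gibbs free energy of activation adds to the electronic barrier the changes in zero-point energy, thermal enthalpy and, times minus the temperature, entropy. A correction of +15.2 kcal/mol leads from 16.9 kcal/mol in electronic energy to 32.1 kcal/mol in free energy. The entropy term alone comes to +14.6 kcal/mol: at the saddle point two molecules move as one unit, and free motion has turned into vibration. In the 99 reactions counted for this class the median correction is +13.8 kcal/mol, four in five from +12.9 kcal/mol to +14.7 kcal/mol; here it lies over that range. Among these reactions a correction of +13.8 kcal/mol brought the electronic barrier to the one in free energy, within a margin of 0.9 kcal/mol, in at least four cases in five. This reaction's own sum, 30.7 kcal/mol, misses the computed 32.1 kcal/mol by 1.4 kcal/mol: outside the margin.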